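Notes on a pair: `O=C(C(F)(F)F)[C:8]1=[CH:3][CH2:5][CH2:1]1>>O=C(C(F)(F)F)[C:8]([CH:3]=[CH2:5])=[CH2:1]` and `Clc1ccc([C:8]2=[CH:3][CH2:5][CH2:1]2)cc1>>Clc1ccc([C:8]([CH:3]=[CH2:5])=[CH2:1])cc1`.

The two reactions shown share their class: either one, taken from left to right as drawn, is an electrocyclic ring opening of a cyclobutene.

The trifluoroacetyl member and the 4-chlorophenyl member share their core: on the left-hand side of each stands a cyclobutene, a four-membered carbon ring holding one double bond. Going round that ring I read C8, C3, C5, C1 and back to C8, and the double bond is C3-C8. On the right-hand side of each the ring is gone: an open chain in which C8 carries a methylene end, C1, and a vinyl arm, C3 and C5. The bond changes are the same in both reactions. C5-C1 breaks. C3-C8 drops to a single bond. C5-C3 rises to a double bond, and so does C8-C1. The one group that differs stands on C8, on both sides. In the trifluoroacetyl member a carbonyl carbon bearing the trifluoromethyl group is bonded straight to C8. In the 4-chlorophenyl member a benzene ring is bonded to C8 through one ring carbon, with chlorine on the opposite ring carbon. So the group sits on an atom whose bonds change. On the left-hand side, C8 is also the neighbour of C1, one end of the broken bond.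

Which member has the lower, that is the more negative, reaction energy is said only for differences above 1.0 kcal/mol; reactants and products keep their gas-phase structures, and the solvent model is applied to these in a single-point calculation; for both members the reaction energy is taken between the reactant and the product, each at its lowest located minimum, right-hand side less left-hand side; the four reaction energies are electronic energies, computed at B3LYP-D3(BJ)/def2-SVP. In the gas phase the reaction energy of the trifluoroacetyl member is -4.3 kcal/mol and that of the 4-chlorophenyl member -5.9 kcal/mol: a difference of 1.6 kcal/mol, and the 4-chlorophenyl member lies lower. Taken in a conductor-like polarizable continuum model of toluene, the reaction energy is -4.1 kcal/mol in the trifluoroacetyl member's case and -6.1 kcal/mol in the 4-chlorophenyl member's, so that the 4-chlorophenyl member lies 2.0 kcal/mol lower. The difference, the 4-chlorophenyl member's reaction energy less the trifluoroacetyl member's, is what a formal exchange would cost or give: the 4-chlorophenyl member's reaction forwards together with the trifluoroacetyl member's backwards. As the medium changes, the trifluoroacetyl member's reaction energy shifts by +0.2 kcal/mol, the 4-chlorophenyl member's by -0.2 kcal/mol: the difference goes from -1.6 kcal/mol to -2.0 kcal/mol, a change of 0.4 kcal/mol. From 120 reactions of this class 177 pairs were formed and counted: 0.2 kcal/mol is the median size of a difference's change, 0.4 kcal/mol that of a reaction energy's shift; in eight pairs out of ten the change is 0.4 kcal/mol or less; a lower member can be named in the gas phase in 114 pairs: in the conductor-like model of toluene the same member is lower in 108, the other in none, and the call is too close in 6; this pair is part of that count. Looking ahead to the next pair of this class, the difference in the gas phase is kept as the estimate in the conductor-like model of toluene, with 0.4 kcal/mol either way covering eight cases out of ten; in 108 of the 114 ranked pairs the lower member stays the same; the 0.2 kcal/mol of a difference compares with 0.4 kcal/mol for a reaction energy on its own: at least double; agreement between the two settings is counted; the accuracy of the continuum model is a separate matter. Carried over unchanged, this pair's difference would be off by 0.4 kcal/mol, within the 0.4 kcal/mol allowed; and the 4-chlorophenyl member keeps the lower reaction energy from the gas phase to the conductor-like model of toluene.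

How often such an estimate holds was counted on some computed cases of the class; for further cases it may hold less often.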